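Trust nothing that is not drawn. The left partner is `C/[N+:9]([O-:3])=[CH:6]/C1CC1`: C6 carries one hydrogen and a cyclopropyl ring and is double-bonded to N9; N9 bears a methyl group and a formal positive charge; O3, attached to N9, bears the formal negative charge. The right partner is `CO[CH:7]=[CH2:4]`: C7 carries a methoxy group and one hydrogen, and C4 is a bare methylene end. The drawing arrives at `CO[C@@H:7]1[O:3][N:9](C)[C@@H:6](C2CC2)[CH2:4]1`, a five-membered ring of C7, O3, N9, C6 and C4 with neither formal charge left.

The step drawn here, read from left to right, is a 1,3-dipolar cycloaddition of a nitrone to an alkene.

Count what the drawing demands. Two bonds form, C6-C4 and O3-C7. C6-N9 drops to a single bond, and C4-C7 drops to a single bond. The cyclopropyl ring stays on C6, the methoxy group stays on C7 and the methyl group stays on N9. C4 becomes the ring methylene between C6 and C7, while O3 and N9 stay joined and complete the ring. The transition state here is endo, with the methoxy group as the reference group, and its reacting atoms form a ring of five atoms.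

A drawing carries no energies, and a sceptic wants the terms of any number settled at the outset. Unless something else is named, an energy here is an electronic energy at B3LYP-D3(BJ)/def2-SVP in the gas phase and a barrier is counted from the complex of the two partners. Bond orders are Wiberg bond orders in the IAO basis.

Begin with the two pairs of atoms that the drawing joins, C6 with C4 and O3 with C7. What separates them at the opening point of the stretch? 1% of the way along the stretch of the path in which the bonds change, the electronic energy at B3LYP-D3(BJ)/def2-SVP in the gas phase lies 5.4 kcal/mol above the complex of the two partners; C6-C4 measures 2.71 Å (bond order 0.05), O3-C7 measures 2.59 Å (0.05).

Now the saddle point itself: where does the transition state lie? The transition state comes at 44% of the stretch of the path in which the bonds change. How high does it stand? The calculation gives a barrier that comes to 15.9 kcal/mol in electronic energy above the complex of the two partners at B3LYP-D3(BJ)/def2-SVP in the gas phase. Beside it stands a barrier that comes to 19.2 kcal/mol in electronic energy above the complex of the two partners at ωB97M-V/def2-TZVP//B3LYP-D3(BJ)/def2-SVP in the gas phase. Early or late, going by the bonds at that saddle point? Judged by how far the bond changes have come at the transition state, 37% on average (under 40% early, over 60% late), the transition state is early; the per cent of the stretch says where it lies on the way, which is another measure. Along the path the bonds change in one stage.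

Back to C6-C4 and O3-C7, past the saddle point: how much of each new bond stands there? 75% of the way along the stretch of the path in which the bonds change, the electronic energy at B3LYP-D3(BJ)/def2-SVP in the gas phase lies 0.8 kcal/mol above the complex of the two partners; C6-C4 measures 1.74 Å (bond order 0.84), O3-C7 measures 1.89 Å (0.62). The path goes on beyond the point at 75% of that stretch: the energy there is still 24.8 kcal/mol above the minimum at the product end of the path. The calculation finds a -24.0 kcal/mol reaction energy in electronic energy between the minima at the two ends of the path at B3LYP-D3(BJ)/def2-SVP in the gas phase.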